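`Br/[CH:2]=[CH:4]/[CH:3]=[CH2:5].O=C1C=C(F)C(=O)[CH:6]=[CH:9]1`

What has to be made here, and what has to be given up? Two bonds form: C5-C6 forms, and C2-C9 forms. Inside the diene `Br/[CH:2]=[CH:4]/[CH:3]=[CH2:5]`, C5-C3 drops to a single bond and C4-C2 drops to a single bond, while C3-C4 rises to a double bond. In the other molecule, `O=C1C=C(F)C(=O)[CH:6]=[CH:9]1`, C6-C9 drops to a single bond. The bromine stands on C2, and the fluorine stands on the double bond of the ring that takes no part. The outcome as drawn is `O=C1C=C(F)C(=O)[C@H:6]2[CH2:5][CH:3]=[CH:4][C@@H:2](Br)[C@@H:9]12`, in which a new ring of six carbon atoms shares C6 and C9 with the old one.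

What does the saddle point look like? There the reacting atoms form a ring of six atoms, and the approach is endo. The saddle point and the minima on both sides were optimised at B3LYP-D3(BJ)/def2-SVP in the gas phase; every other level named below is a single point on those structures.

Before any energy can be read, a sceptic has to know what it is counted from and in what terms. Here barriers are counted from the separated molecules; unless something else is named they are given in electronic energy, in the gas phase, at B3LYP-D3(BJ)/def2-SVP.

How high is the climb at the level of the geometries? The calculation finds a 7.2 kcal/mol barrier in electronic energy above the separated molecules at B3LYP-D3(BJ)/def2-SVP in the gas phase. And what lies on the far side? The same treatment yields a reaction energy in electronic energy between the separate, relaxed molecules of the two sides at B3LYP-D3(BJ)/def2-SVP in the gas phase that comes to -44.5 kcal/mol.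

How much of that number belongs to the level chosen? Take the close relative by name, which returns a 20.8 kcal/mol barrier in electronic energy above the separated molecules at B3LYP/def2-SVP//B3LYP-D3(BJ)/def2-SVP in the gas phase. As for the difference, set against B3LYP-D3(BJ)/def2-SVP, B3LYP/def2-SVP//B3LYP-D3(BJ)/def2-SVP raises the barrier, counted from the separated molecules, by 13.6 kcal/mol, both in electronic energy in the gas phase.

What of another level with the same basis set? The single points come out as a 4.9 kcal/mol barrier in electronic energy above the separated molecules at PBE0-D3(BJ)/def2-SVP//B3LYP-D3(BJ)/def2-SVP in the gas phase. In this case, set against B3LYP-D3(BJ)/def2-SVP, PBE0-D3(BJ)/def2-SVP//B3LYP-D3(BJ)/def2-SVP lowers the barrier, counted from the separated molecules, by 2.3 kcal/mol, both in electronic energy in the gas phase.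

Next in the same basis set stands an 11.9 kcal/mol barrier in electronic energy above the separated molecules at ωB97X-D/def2-SVP//B3LYP-D3(BJ)/def2-SVP in the gas phase. With the other basis set the computed value is a 16.2 kcal/mol barrier in electronic energy above the separated molecules at ωB97X-D/def2-TZVP//B3LYP-D3(BJ)/def2-SVP in the gas phase. For this last level, set against B3LYP-D3(BJ)/def2-SVP, ωB97X-D/def2-TZVP//B3LYP-D3(BJ)/def2-SVP raises the barrier, counted from the separated molecules, by 9.0 kcal/mol, both in electronic energy in the gas phase.

One level remains to be asked about. Its single points amount to a 13.6 kcal/mol barrier in electronic energy above the separated molecules at M06-2X/def2-TZVP//B3LYP-D3(BJ)/def2-SVP in the gas phase. Its reaction energy is also at hand, namely a reaction energy in electronic energy between the separate, relaxed molecules of the two sides at M06-2X/def2-TZVP//B3LYP-D3(BJ)/def2-SVP in the gas phase that comes to -41.7 kcal/mol. Against the level of the geometries, set against B3LYP-D3(BJ)/def2-SVP, M06-2X/def2-TZVP//B3LYP-D3(BJ)/def2-SVP raises the barrier, counted from the separated molecules, by 6.4 kcal/mol, both in electronic energy in the gas phase.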